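`[H]/[N:1]=[CH:3]/[N:7]=[C:6](/O)[C:5](C)=[CH2:2]>>C[C:5]12[NH:1][CH:3]=[N:7][C:6]1(O)[CH2:2]2`

Read off the drawing, the open chain runs from an imine nitrogen with its hydrogen through a methine carbon, a second nitrogen and a hydroxyl-bearing carbon to an isopropenyl group. Two bonds form, C6-C2 and C5-N1. The product is a cyclopropane fused to a five-membered ring that keeps one carbon-nitrogen double bond.

In the order reactant end of the path, transition state, product end, the bonds that change have these Wiberg orders (IAO basis, at B3LYP-D3(BJ)/def2-SVP): C6-C2 0.01, 0.34, 0.94; C5-N1 0.00, 0.60, 1.01; C5-C2 1.92, 1.25, 0.93; C3-N1 1.88, 1.55, 1.21; C3-N7 1.12, 1.35, 1.70; C6-N7 1.71, 1.31, 1.06.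

C5-N1 joins the methyl-bearing alkene carbon to the terminal imine nitrogen, and C6-C2 joins the hydroxyl-bearing carbon to the methylene end of the isopropenyl group; in the calculation, among the bonds that form or break the one furthest along at the transition state is C5-N1, which forms, at 59% of its change in bond order; the one least far along is C6-C2, which forms, at 36%. Over the bonds that form or break (C6-C2 and C5-N1), and not over those that only change their order, the synchronicity at the transition state comes to 0.75; at 1 all of them would have gone through the same share of their change in bond order.

The IAO charges on the labelled atoms, at B3LYP-D3(BJ)/def2-SVP, in e, again at the reactant end of the path, the transition state and the product end: C2 -0.29, -0.49, -0.30; C5 0.01, 0.11, 0.07; N1 -0.47, -0.36, -0.32; C3 0.14, 0.16, 0.09; N7 -0.36, -0.43, -0.38; C6 0.39, 0.37, 0.30.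

C2 is the terminal methylene carbon of the alkene, bonded to C5 in the chain and a member of the three-membered ring in the product. Of the three places it is at the transition state that C2 is most negative: by 0.20 e against the reactant end of the path, by 0.19 e against the product end. N1 is the nitrogen that carries the hydrogen at the chain's end, and C5 is the carbon that carries the methyl group; at these atoms of the new carbon-nitrogen bond, the two largest shifts toward positive charge among the labelled atoms on the way to the transition state are N1's and C5's: 0.11 e and 0.10 e.

Reactant end of the path, transition state, product end: in that order, the sum of the Wiberg orders of the changing bonds that end at one atom: C2 (C6-C2 and C5-C2): 1.93, 1.59, 1.87, the transition state's the lowest of the three; N1 (C5-N1 and C3-N1): 1.88, 2.15, 2.22, the transition state's neither the lowest nor the highest of the three by as much as 0.10; C5 (C5-N1 and C5-C2): 1.92, 1.85, 1.94, all three within 0.10 of each other. Where a labelled atom with two or more changing bonds is more negative at the transition state than at either end of the path, the sum of these bonds' orders is lowest at the transition state, by 0.10 or more against both ends, in 95 of every 100 such atoms in the steps computed for this set as this one was, neither lowest nor highest by that much in 5, and highest in 0; C2 belongs to the 95 with the lowest sum at the transition state.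

For the closure of the cyclopropane and the five-membered ring in the same step, through a ring of six reacting atoms at the transition state, the computed path has a barrier of 50.9 kcal/mol in electronic energy above the minimum at the reactant end of the path at ωB97M-V/def2-TZVP//B3LYP-D3(BJ)/def2-SVP in the gas phase.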